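In the reaction `COC(=O)[CH:9]=[N+:5]=[N-:4].CN(C)[C:6]#[N:8]>>COC(=O)[C@H:9]1[N:5]=[N:4][N:8]=[C:6]1N(C)C`, C9 of the diazo compound carries an ester group and one hydrogen. It is bonded to N5, which is in turn bonded to the terminal N4, and as drawn N5 bears a positive and N4 a negative formal charge. On the other partner, C6 carries a dimethylamino group and is triply bonded to N8, which has no further substituent. As drawn, from left to right, this step is a 1,3-dipolar cycloaddition of a diazo compound to a nitrile.

Two bonds form, C9-C6 and N4-N8. The product as drawn contains a five-membered ring made up of C9, N5, N4, N8 and C6. C9-N5 drops to a single bond, and C6-N8 is drawn triple in the nitrile and double in the ring. The ester group stays on C9 and the dimethylamino group stays on C6. At the transition state the reacting atoms form a ring of five atoms, and the non-reacting carbonyl group on C9 is s-trans.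

This step has one saddle point, yet its barrier can be quoted as several different numbers. How high is that barrier in the reference description? How far does the number move when the structures stay as they are and only the method for the energy changes? And how far does it move when a continuum surrounds the molecules?

The level is ωB97M-V/def2-TZVP//B3LYP-D3(BJ)/def2-SVP in the gas phase and the energies are given in electronic energy, unless something else is named; a barrier is counted from the separated molecules. For this saddle point the calculation finds a barrier in electronic energy above the separated molecules at ωB97M-V/def2-TZVP//B3LYP-D3(BJ)/def2-SVP in the gas phase that comes to 24.6 kcal/mol.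

The next question concerns the method alone. With the saddle point and the minima on both sides kept as optimised at B3LYP-D3(BJ)/def2-SVP, the barrier in electronic energy above the separated molecules in the gas phase comes to 20.7 kcal/mol at B3LYP-D3(BJ)/def2-SVP, 25.5 kcal/mol at M06-2X/6-311+G(d,p), 22.9 kcal/mol at M06-2X/6-31G(d), 22.8 kcal/mol at PBE0-D3(BJ)/def2-TZVP and 24.6 kcal/mol at ωB97M-V/def2-TZVP.

Each of these values can also be read as a shift from the method used for the geometries. In the calculation, going from B3LYP-D3(BJ)/def2-SVP to M06-2X/6-311+G(d,p)//B3LYP-D3(BJ)/def2-SVP, in electronic energy in the gas phase, raises the barrier, counted from the separated molecules, by 4.8 kcal/mol. Likewise, going from B3LYP-D3(BJ)/def2-SVP to M06-2X/6-31G(d)//B3LYP-D3(BJ)/def2-SVP, in electronic energy in the gas phase, raises the barrier, counted from the separated molecules, by 2.2 kcal/mol. Going from B3LYP-D3(BJ)/def2-SVP to PBE0-D3(BJ)/def2-TZVP//B3LYP-D3(BJ)/def2-SVP, in electronic energy in the gas phase, raises the barrier, counted from the separated molecules, by 2.1 kcal/mol.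

The remaining variation brings in a continuum around the molecules, with two models for each of two solvents. Going from the gas phase to a conductor-like polarizable continuum model of acetonitrile at B3LYP-D3(BJ)/def2-SVP, in electronic energy, raises the barrier, counted from the separated molecules, by 2.9 kcal/mol, and going from the gas phase to the SMD (solvation model based on density) continuum model of acetonitrile at B3LYP-D3(BJ)/def2-SVP, in electronic energy, raises the barrier, counted from the separated molecules, by 3.5 kcal/mol. For the second solvent, going from the gas phase to a conductor-like polarizable continuum model of toluene at B3LYP-D3(BJ)/def2-SVP, in electronic energy, raises the barrier, counted from the separated molecules, by 1.6 kcal/mol, and going from the gas phase to the SMD (solvation model based on density) continuum model of toluene at B3LYP-D3(BJ)/def2-SVP, in electronic energy, raises the barrier, counted from the separated molecules, by 3.3 kcal/mol.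

Where does the step lead? The step has a reaction energy of -8.2 kcal/mol in electronic energy between the minima at the two ends of the path at B3LYP-D3(BJ)/def2-SVP in the gas phase. It also has a reaction energy of -12.5 kcal/mol in electronic energy between the minima at the two ends of the path at ωB97M-V/def2-TZVP//B3LYP-D3(BJ)/def2-SVP in the gas phase.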